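`[BH3-:6][NH3+:4].CC(C)(c1ncco1)[CH:2]=[O:8]>>[BH2:6][NH2:4].CC(C)(c1ncco1)[CH2:2][OH:8]`

`[BH3-:6][NH3+:4].CC(C)(c1ccco1)[CH:2]=[O:8]>>[BH2:6][NH2:4].CC(C)(c1ccco1)[CH2:2][OH:8]`

The two reactions shown share their class: either one, taken from left to right as drawn, is a transfer of two hydrogens from an amine borane to a carbonyl group.

The oxazol-2-yl member and the 2-furyl member part at a single ring atom: where the oxazol-2-yl ring has a nitrogen, the 2-furyl ring has a carbon bearing hydrogen. In each member the left-hand side holds two molecules: the amine borane, with H4 on N4 and H6 on B6, and an aldehyde, whose carbonyl group joins C2 and O8. The right-hand side also holds two molecules: the aminoborane, drawn without formal charges, with one hydrogen gone from B6 and one from N4, and a primary alcohol, with the former H6 on C2 and the former H4 on O8. The bonds new on the right-hand side are H4-O8 and H6-C2. The bonds gone from the left-hand side are H4-N4 and B6-H6, and C2-O8 drops to a single bond. The changed group stands on the carbon next to C2, an unlabelled carbon that also carries two methyl groups. The ring is attached there through its carbon between the ring oxygen and the atom that differs. That differing atom stands three bonds from C2, on the left-hand side and on the right-hand side alike.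

Both reaction energies are defined alike: the difference between the separate, relaxed molecules of the two sides, with the left-hand side subtracted; the four reaction energies are electronic energies, computed for the gas phase; lower means further towards the negative; at 1.0 kcal/mol or less apart, two reaction energies are too close to call; the structures of reactants and products were optimised once, at B3LYP-D3(BJ)/def2-SVP, and both levels use them.

The reaction energies at B3LYP-D3(BJ)/def2-SVP are -27.5 kcal/mol (the oxazol-2-yl member) and -23.9 kcal/mol (the 2-furyl member); the oxazol-2-yl member's reaction energy is the lower of the two, by 3.6 kcal/mol.

The oxazol-2-yl member has a reaction energy of -28.2 kcal/mol at ωB97M-V/def2-TZVP, the 2-furyl member one of -24.9 kcal/mol; the oxazol-2-yl member's reaction energy is the lower of the two, by 3.3 kcal/mol.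

The 2-furyl member's reaction energy less the oxazol-2-yl member's equals the energy of an exchange on paper, in which the 2-furyl member's reaction runs forwards and the oxazol-2-yl member's backwards.

As the level changes, the oxazol-2-yl member's reaction energy shifts by -0.7 kcal/mol, the 2-furyl member's by -1.0 kcal/mol: the difference goes from +3.6 kcal/mol to +3.3 kcal/mol, a change of 0.3 kcal/mol.

For this class the count runs over 275 pairs, which draw on 255 reactions: signs aside, the median is 1.7 kcal/mol for a reaction energy's shift and 0.5 kcal/mol for a difference's change, and 1.3 kcal/mol bounds the change in eight pairs out of ten; of 200 pairs with a lower member at B3LYP-D3(BJ)/def2-SVP, that member is still the lower at ωB97M-V/def2-TZVP in 185, the other one in none, and the call is too close in 15; this pair was itself counted for the class.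

For one more pair from the class, the difference at B3LYP-D3(BJ)/def2-SVP is kept as the estimate at ωB97M-V/def2-TZVP, with 1.3 kcal/mol either way covering eight cases out of ten; the ranking is kept in 185 of 200 ranked pairs; a difference changes by 0.5 kcal/mol in the median, a reaction energy on its own shifts by 1.7 kcal/mol: at least twice as much; whether either level is right in itself, these counts do not say.

This pair's own difference changes by 0.3 kcal/mol between the two settings, within the rule's 1.3 kcal/mol; the oxazol-2-yl member stays the lower member, at B3LYP-D3(BJ)/def2-SVP and at ωB97M-V/def2-TZVP.

How often such an estimate holds was counted on some computed cases of the class; for further cases it may hold less often.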